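To make and break in `C[C:4]#[N+:9][C-:1](c1ccncc1)[CH:2]=[C:8](C)[CH3:3]>>C/[CH:4]=[N:9]/[C:1](c1ccncc1)=[CH:2]\[C:8](C)=[CH2:3]`: H3-C4 forms, H3-C3 breaks. The step drawn here, read from left to right, is a [1,6] shift of hydrogen from a methyl group, cis to the dipole on the far carbon of the vinyl group, to the nitrile carbon of a C-vinyl nitrile ylide, giving a 2-azatriene. Reactant first. C4 is the nitrile carbon: it carries a methyl group and a triple bond to N9, and N9 bears the formal positive charge. N9 is singly bonded to C1, which bears the formal negative charge. C1 also carries C2 and a pyridine ring, attached through the ring carbon opposite the ring nitrogen. C2 has one hydrogen and a double bond to C8. C8 carries two methyl groups as drawn: one is unlabelled, the other is C3, which holds H3. Counting along the chain from C3 through C8, C2, C1 and N9 to C4 gives six atoms. Now the product, which is neutral, with no formal charges. H3 passes from C3 to C4, and C4 ends up with its methyl group, the former H3 and a double bond to N9. C3 becomes a methylene end: C3-C8 rises to a double bond. C8-C2 drops to a single bond, and C2-C1 rises to a double bond. The barriers told here are electronic energies, all at B3LYP-D3(BJ)/def2-SVP; each barrier stands above the reactant at its lowest located minimum; a solvent model enters by single points alone, on the geometries optimised in the gas phase. For this step the calculation gives a barrier of 11.2 kcal/mol in the gas phase and of 11.9 kcal/mol in a conductor-like polarizable continuum model of acetonitrile, and the shift is +0.7 kcal/mol. Across the 166 steps counted in this class, a median shift of +1.2 kcal/mol is found, and a span of +0.8 kcal/mol to +1.5 kcal/mol for eight of ten; this step is one of the counted; it lies below that span. For a further step that belongs to this class, the class's rule gives that step's barrier in the conductor-like model of acetonitrile as the one in the gas phase plus 1.2 kcal/mol, plus or minus 0.4 kcal/mol, the span's greatest distance from the median; the margin tells how well the one medium's barrier can stand in for the other's, nothing on the continuum model's accuracy. Worked through for this step, 11.2 kcal/mol plus 1.2 kcal/mol equals 12.4 kcal/mol; in the conductor-like model of acetonitrile the calculation finds 11.9 kcal/mol; the gap, 0.5 kcal/mol, lies outside the margin; without the 1.2 kcal/mol of the rule the gap is 0.7 kcal/mol.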